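Question: how high is the barrier for closing `N/N=C(N)\C(N)=N\O` to `Nc1c(N)n(O)n1N`, and how does the number depend on the level at which the energy is evaluated?

Start with the groups around the reacting atoms, read from `N/[N:2]=[C:5](N)\[C:1](N)=[N:7]\O>>N[n:2]1[n:7](O)[c:1](N)[c:5]1N`. The chain runs N2, C5, C1, N7. N2 carries an amino group and is drawn with a double bond to C5. C5 and C1 each carry an amino group and are joined by a drawn single bond. C1 is drawn with a double bond to N7, and N7 carries a hydroxyl group. The two ends of this chain, N2 and N7, are both nitrogen atoms, each already bonded to a further heteroatom.

The product shows what has to happen. N7-N2 forms, so the chain becomes a ring. C5-N2 drops to a single bond, C1-N7 drops to a single bond, and C1-C5 rises to a double bond. No bond breaks, and every substituent stays on its atom. At the saddle point the reacting atoms form a ring of four atoms.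

The saddle point and the minima on both sides were optimised at B3LYP-D3(BJ)/def2-SVP in the gas phase; each other level is a single point on those structures. What is open: how high is the barrier, what does the reaction energy come to, and by how much does each other level differ from the geometry's own?

A convention comes before any energy: unless something else is named, an energy here is an electronic energy at B3LYP-D3(BJ)/def2-SVP in the gas phase, and a barrier is counted from the minimum at the reactant end of the path.

On the barrier, keeping the structures of the saddle point and of the minima on both sides as B3LYP-D3(BJ)/def2-SVP gave them, the barrier in electronic energy above the minimum at the reactant end of the path in the gas phase is 67.0 kcal/mol at B3LYP-D3(BJ)/def2-SVP, 67.1 kcal/mol at B3LYP/def2-SVP, 70.8 kcal/mol at M06-2X/def2-TZVP and 68.5 kcal/mol at ωB97M-V/def2-TZVP.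

The reaction energies come next. For the geometry's own level the calculation finds a reaction energy of 58.6 kcal/mol in electronic energy between the minima at the two ends of the path at B3LYP-D3(BJ)/def2-SVP in the gas phase. Leaving out the dispersion term yields a reaction energy of 58.1 kcal/mol in electronic energy between the minima at the two ends of the path at B3LYP/def2-SVP//B3LYP-D3(BJ)/def2-SVP in the gas phase. The third level has a reaction energy of 55.2 kcal/mol in electronic energy between the minima at the two ends of the path at M06-2X/def2-TZVP//B3LYP-D3(BJ)/def2-SVP in the gas phase. The fourth comes out with a reaction energy of 53.6 kcal/mol in electronic energy between the minima at the two ends of the path at ωB97M-V/def2-TZVP//B3LYP-D3(BJ)/def2-SVP in the gas phase.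

Now the shifts of the barrier against the geometry's own level, in the same order. In electronic energy in the gas phase, the change from B3LYP-D3(BJ)/def2-SVP to B3LYP/def2-SVP//B3LYP-D3(BJ)/def2-SVP moves the barrier, counted from the minimum at the reactant end of the path, by 0.1 kcal/mol, which counts as about the same. In electronic energy in the gas phase, the change from B3LYP-D3(BJ)/def2-SVP to M06-2X/def2-TZVP//B3LYP-D3(BJ)/def2-SVP raises the barrier, counted from the minimum at the reactant end of the path, by 3.8 kcal/mol. In electronic energy in the gas phase, the change from B3LYP-D3(BJ)/def2-SVP to ωB97M-V/def2-TZVP//B3LYP-D3(BJ)/def2-SVP raises the barrier, counted from the minimum at the reactant end of the path, by 1.5 kcal/mol.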